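Note to self, start with the groups on the reacting atoms, straight off the drawing: `CC(=O)[N-:4][N+:2](C)=[CH2:6].CC(=O)[C:9](C)=[CH2:3]>>CC(=O)[N:4]1[N:2](C)[CH2:6][C@@:9](C)(C(C)=O)[CH2:3]1`. The step drawn here, read from left to right, is a 1,3-dipolar cycloaddition of an azomethine imine to an alkene. The left-hand molecule is an open chain of three reacting atoms. N4 carries an acetyl group and the formal negative charge. N2, in the middle, carries a methyl group and the formal positive charge, and a double bond joins it to C6, a methylene end with nothing else on it. The other molecule is an alkene with a ketone carbonyl directly on it: C9 carries a methyl group and an acetyl group, and a double bond joins it to C3, the alkene's methylene end. Two bonds form, C6-C9 and N4-C3, each linking one molecule to the other. In the same step C6-N2 drops to a single bond, and C9-C3 drops to a single bond. New in the product is a five-membered ring of N4, N2, C6, C9 and C3. C9 is now a stereocentre bearing methyl, acetyl, C6 and C3, and neither nitrogen bears a formal charge. In this class two molecules meet at the saddle point; its barriers here are measured from the separated molecules, at B3LYP-D3(BJ)/def2-SVP, on that level's own geometries and harmonic frequencies, each gas ideal at 1 atm, 298.15 K. The path computed for this step runs through the exo saddle point. Zero-point energy, thermal enthalpy and entropy all change on the way up; the first two changes, and minus the temperature times the third, make the electronic barrier a free energy of activation. In free energy the barrier of this step reads 18.9 kcal/mol, in electronic energy 4.0 kcal/mol: they differ by the correction, +14.9 kcal/mol. By itself the entropy term is +14.0 kcal/mol: two molecules that moved freely are one unit at the saddle point, and that motion is now vibration. In the 101 steps counted for this class the median correction is +14.6 kcal/mol, four in five from +13.8 kcal/mol to +15.4 kcal/mol; this step's correction lies inside that range. An estimate for a further step of the class: its electronic barrier and 14.6 kcal/mol on top, give or take 0.8 kcal/mol; at least four counted steps in five bear that out. Applied here the rule yields 18.6 kcal/mol, the calculation 18.9 kcal/mol; that leaves 0.3 kcal/mol, which is inside the margin.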